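The forecaster thought first of two hydrogens that have to leave from different sites and find each other. The starting material is `NC(=O)C1CC1`, a primary amide hanging on a cyclopropane ring, and the whole step with its labels is `C1C[CH:8]1[C:1](=[O:3])[NH2:4]>>[H][H].[H]/[N:4]=[C:1]1\[O:3][C:8]12CC2`. Read off the drawing, C8-H8 breaks at the ring carbon and N4-H4 breaks at the amide nitrogen. H4-H8 forms as dihydrogen, and O3-C8 forms to close a three-membered ring that shares C8 with the cyclopropane. The reacting atoms make a ring of six.

The forecaster reasoned that nothing in the molecule helps this along. It reasoned that the hydrogen on the cyclopropane carbon is held firmly and would not be acidic. It thought the nitrogen lone pair was tied up with the carbonyl group. The product was expected to lie very high above the amide, since a second small ring would be built on the spiro carbon. The forecaster mistakenly took both positions to be unactivated, though C8-H8 is α to the carbonyl group, and argued that losing dihydrogen from them should be very costly, and that the high-lying product should push the cost up further. From the steep climb the forecaster inferred that the transition state should look like the product. The bond from C8 to its hydrogen was expected to be stretched beyond the midpoint of breaking. The bond from nitrogen to hydrogen was expected to be stretched too, though by a smaller amount. The forecaster reasoned that its polarity would make it easy to lengthen.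

Now the geometry of the saddle point. The two bonds to hydrogen start from a C8-H8 distance of 1.09 Å at the reactant end of the path and an N4-H4 distance of 1.01 Å. The calculation gives lengths of 0.85 Å for H4-H8 and 2.07 Å for O3-C8 and 1.85 Å for C8-H8 and 1.71 Å for N4-H4 at the transition state. For the state of the bonds, by bond order is meant the Wiberg bond order in the IAO basis, by charge the IAO charge, at B3LYP-D3(BJ)/def2-SVP. On that count, the bond order of C8-H8 at the transition state, 0.18, and that of N4-H4, 0.17, are about the same. The ring closure is the other thing to ask about, and there the bond order of H4-H8 at the transition state, 0.69, is larger than that of O3-C8, 0.37. As for the sequence, along the path N4-H4 and C8-H8 change together, and along the path O3-C8 lags behind C8-H8. The path runs in one stage.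

How high is the climb? A word on conventions is needed here: what follows is electronic energy at ωB97M-V/def2-TZVP on geometries from B3LYP-D3(BJ)/def2-SVP in the gas phase wherever nothing else is named, with each barrier counted from the minimum at the reactant end of the path. The calculation gives a 116.9 kcal/mol barrier in electronic energy above the minimum at the reactant end of the path at ωB97M-V/def2-TZVP//B3LYP-D3(BJ)/def2-SVP in the gas phase. The far side of the step comes out with a reaction energy of 83.0 kcal/mol in electronic energy between the minima at the two ends of the path at ωB97M-V/def2-TZVP//B3LYP-D3(BJ)/def2-SVP in the gas phase.

The guesses can now be taken one at a time. On the height, the blind forecast of 98.0 kcal/mol for the barrier in electronic energy above the minimum at the reactant end of the path at ωB97M-V/def2-TZVP//B3LYP-D3(BJ)/def2-SVP in the gas phase came out 18.9 kcal/mol too low. On the look of the saddle point, the blind forecast that the transition state would be late holds: this is a late transition state. At the ring carbon, the blind forecast of 1.55 Å for C8-H8 at the transition state came out 0.30 Å too short. At the nitrogen, the forecast of 1.35 Å for N4-H4 came out 0.36 Å too short.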